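What the forecaster could not see was any number of the calculation; what it could see were the structures and the list of bonds that change. The step as drawn is `C[C:2](=[O:9])[N:1](Cc1ccccc1)[SiH3:7]>>C/[C:2]([O:9][SiH3:7])=[N:1]\Cc1ccccc1`. On the left, N1 carries the benzyl group, the silyl group with Si7, and C2, while C2 carries the methyl group and a double bond to O9. On the right, Si7 is bonded to O9, and N1 is joined to C2 by a double bond. The benzyl group stays on N1 and the methyl group stays on C2. Both sides hold the same atoms. Si7-O9 forms and Si7-N1 breaks. N1-C2 rises to a double bond and C2-O9 drops to a single bond. The step drawn here, read from left to right, is a 1,3-shift of a silyl group from nitrogen to oxygen. Throughout, by bond order is meant the Wiberg bond order in the IAO basis, by charge the IAO charge, at B3LYP-D3(BJ)/def2-SVP.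

The forecaster pictured a transition state with Si7 partially bonded to both N1 and O9. It expected silicon to be roughly trigonal-bipyramidal, with the three hydrogens splayed away. It reasoned that silicon would tolerate such bridging well. The forecaster argued that O9 would be an electron-rich terminus lying right next to N1. It thought that a silyl group with only hydrogens on it would migrate well. The forecaster inferred a value for the barrier from these points. For the lengths, the forecaster expected Si7-N1 to be stretched well past its normal length. It expected Si7-O9 to be largely made already, since silicon-oxygen bonds should be intrinsically shorter and stronger than silicon-nitrogen bonds. The forecaster judged the two partial bonds to be comparably developed. It expected the carbon-oxygen and carbon-nitrogen bond orders to lie around the midpoint of their reactant and product values. It concluded that the transition state would stand in the middle of the path.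

The calculation takes up these questions one after the other, beginning with the geometry. How long are the two silicon bonds? The path opens with Si7-N1 measuring 1.79 Å at the reactant end of the path. Next comes Si7-N1 measuring 2.02 Å at the transition state. The forecast of 2.05 Å for Si7-N1 came out 0.03 Å too long, which counts as a hit. On the oxygen side, the optimised structure has Si7-O9 measuring 1.92 Å. The forecast of 1.95 Å for Si7-O9 came out 0.03 Å too long, which counts as a hit. The path ends with Si7-O9 measuring 1.72 Å at the product end of the path.

What happens to the charges on the way to the transition state? The silicon centre appears as Si7 with a charge of 0.74 e at the reactant end of the path and then as Si7 with a charge of 0.78 e at the transition state. Nitrogen enters as N1 with a charge of -0.44 e at the reactant end of the path and then stands as N1 with a charge of -0.36 e at the transition state. Oxygen is present as O9 with a charge of -0.48 e at the reactant end of the path and then as O9 with a charge of -0.53 e at the transition state.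

How far have the bonds moved at that point? The calculation gives an Si7-O9 bond order of 0.47 and an Si7-N1 bond order of 0.46. In the amide unit the structure has an N1-C2 bond order of 1.53 and a C2-O9 bond order of 1.29. Si7-O9 has covered 61% of the way to its product bond order, and Si7-N1 has covered 48% of the way to its product bond order. The two forming and breaking bonds have made 54% of their change in bond order on average. The step has a synchronicity of 0.88 at the transition state. The blind forecast that the transition state would be central holds: this is a central transition state. Along the path the bonds change in one stage.

What remains is the energy. For this, energies are given in free energy (harmonic, 1 atm) at M06-2X/def2-TZVP//B3LYP-D3(BJ)/def2-SVP in the gas phase, unless something else is named, and a barrier is counted from the reactant at its lowest located minimum. The step as a whole carries a reaction energy in free energy (harmonic, 1 atm) between the separate, relaxed molecules of the two sides at M06-2X/def2-TZVP//B3LYP-D3(BJ)/def2-SVP in the gas phase that comes to 3.1 kcal/mol. How high is the climb? The path passes over a barrier in free energy (harmonic, 1 atm) above the reactant at its lowest located minimum at M06-2X/def2-TZVP//B3LYP-D3(BJ)/def2-SVP in the gas phase that comes to 12.9 kcal/mol. The blind forecast of 20.0 kcal/mol for the barrier in free energy (harmonic, 1 atm) above the reactant at its lowest located minimum at M06-2X/def2-TZVP//B3LYP-D3(BJ)/def2-SVP in the gas phase came out 7.1 kcal/mol too high.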